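On the left of `C[Si:3](C)(C)[CH2:1][C:7](c1ccncc1)=[O:9]>>C[Si:3](C)(C)[O:9][C:7](c1ccncc1)=[CH2:1]`, a trimethylsilyl group sits on C1, and a pyridine ring sits on C7, the carbon bonded to C1.

As drawn, from left to right, this step is a 1,3-shift of a silyl group from carbon to oxygen.

What is the molecule on the left? It is a ketone. C7 is the carbonyl carbon, with O9 as its oxygen, and C1 is a methylene carbon lying between Si3 and C7. The pyridine ring is joined to C7 through the ring carbon para to the ring nitrogen.

What is the molecule on the right? It is a silyl enol ether, an isomer of the ketone. C1 is a terminal methylene carbon whose one heavy partner is C7. C7 carries O9 and the pyridine ring. O9 links C7 to Si3, and the three methyl groups on Si3 complete the trimethylsilyl ether.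

Which bonds are new on the right, and which are gone? Si3 leaves C1 and passes to O9: Si3-O9 forms and Si3-C1 breaks.

What becomes of the two bonds of the carbon-oxygen chain? C7-O9 drops to a single bond, and C1-C7 rises to a double bond.

The comparison is of electronic energies in the gas phase; reaction energies are differences between the reactant and the product, each at its lowest located minimum; one set of geometries, optimised at B3LYP-D3(BJ)/def2-SVP, serves both levels.

This step's reaction energy is -13.1 kcal/mol at M06-2X/def2-TZVP and -10.2 kcal/mol at ωB97M-V/def2-TZVP, a shift of +2.9 kcal/mol.

For this class (203 counted steps), the median shift is +2.9 kcal/mol, with eight of ten between +2.5 kcal/mol and +3.4 kcal/mol; this step is among those counted and lies inside that span.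

As to a further step of the class, add 2.9 kcal/mol to the value at M06-2X/def2-TZVP, and the result estimates that step's reaction energy at ωB97M-V/def2-TZVP; 0.5 kcal/mol is the margin, as far as that span reaches from the median; what the margin covers is the shift's spread among the counted steps, not the error of either level.

Worked on this step, -13.1 kcal/mol plus 2.9 kcal/mol makes -10.2 kcal/mol: the value at ωB97M-V/def2-TZVP, to the tenth.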